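`NC(=O)[CH2:3]/[CH:7]=[CH:10]\[CH:9]=[CH:1]/[CH:8]=[CH2:6]>>NC(=O)/[CH:3]=[CH:7]/[CH:10]=[CH:9]\[CH:1]=[CH:8]/[CH3:6]`

`FC(F)(F)[CH2:3]/[CH:7]=[CH:10]\[CH:9]=[CH:1]/[CH:8]=[CH2:6]>>FC(F)(F)/[CH:3]=[CH:7]/[CH:10]=[CH:9]\[CH:1]=[CH:8]/[CH3:6]`

Each of the two reactions drawn here, read from left to right, is a [1,7]-sigmatropic hydrogen shift.

Same in both: an open chain of seven carbons, running from C3 through C7, C10, C9, C1 and C8 to C6. Each reactant is a triene, with double bonds at C7-C10, C9-C1 and C8-C6; C6 is the methylene end, and C3 is a saturated carbon that carries H3, one further hydrogen and the varied group. The bond changes are shared by the two reactions. H3-C6 forms and H3-C3 breaks in the same step, with H3 passing from one end of the chain to the other. The double bonds shift along the chain: C7-C10, C9-C1 and C8-C6 each drop to a single bond, while C3-C7, C10-C9 and C1-C8 each rise to a double bond. The one thing changed is the group on C3: the carbamoyl member has a carbamoyl group there, the trifluoromethyl member a trifluoromethyl group. It sits directly on a reacting atom, the carbon whose bond to H3 breaks. Each product is again a triene, now with double bonds at C3-C7, C10-C9 and C1-C8; C6 has become a methyl end, and the group stays on C3, now a double-bond carbon.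

The kind of energy and the medium stay the same throughout: electronic energy, in the gas phase; each structure is the one optimised at B3LYP-D3(BJ)/def2-SVP, whatever the level of its energy; both members' barriers are counted from the reactant at its lowest located minimum; a gap is called only where it is larger than 1.0 kcal/mol.

The barriers at M06-2X/def2-TZVP are 24.5 kcal/mol for the carbamoyl member and 27.0 kcal/mol for the trifluoromethyl member: the two lie 2.5 kcal/mol apart, and the carbamoyl member has the lower barrier.

At ωB97M-V/def2-TZVP one finds a barrier of 25.7 kcal/mol for the carbamoyl member and of 28.1 kcal/mol for the trifluoromethyl member, a gap of 2.4 kcal/mol with the carbamoyl member as the lower.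

The change from M06-2X/def2-TZVP to ωB97M-V/def2-TZVP moves the carbamoyl member's barrier by +1.2 kcal/mol and the trifluoromethyl member's by +1.1 kcal/mol; the gap between the two, counted as the trifluoromethyl member's barrier less the carbamoyl member's, changes from +2.5 kcal/mol to +2.4 kcal/mol, by 0.1 kcal/mol.

With 164 pairs of 66 reactions of this class counted, 1.4 kcal/mol is the median size of a barrier's move and 0.2 kcal/mol that of a gap's; eight of ten gaps move by 0.4 kcal/mol or less; 97 of the pairs have a gap that is called at M06-2X/def2-TZVP: at ωB97M-V/def2-TZVP the order is kept in 87 of these, turned round in none and too close to call in 10; this pair is one of those counted.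

Should a further pair of this class come up, carry the gap over from M06-2X/def2-TZVP to ωB97M-V/def2-TZVP unchanged and allow 0.4 kcal/mol, which covers eight cases of ten; against a gap's 0.2 kcal/mol, a barrier's own median move is 1.4 kcal/mol: twice as much or more; how true either level is lies outside these numbers.

This pair's gap moves by 0.1 kcal/mol, within the 0.4 kcal/mol that eight of ten keep; the order of the two holds, with the carbamoyl member the lower at M06-2X/def2-TZVP as at ωB97M-V/def2-TZVP.

How often such an estimate holds was counted on some computed cases of the class; for further cases it may hold less often.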